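What happens at each atom in this step, and how far does its barrier depend on the kind of calculation?

Let us read the groups on and next to the reacting atoms straight off the drawing: `COC(=O)C[C:4]#[N+:3][S-:5].c1coc([C:6]#[CH:9])c1>>COC(=O)C[c:4]1[n:3][s:5][cH:9][c:6]1-c1ccco1`. The step drawn here, read from left to right, is a 1,3-dipolar cycloaddition of a nitrile sulfide to an alkyne.

Take the first molecule, `COC(=O)C[C:4]#[N+:3][S-:5]`. Its C4 carries a methylene group, and that methylene links C4 to the carbonyl carbon of a methyl ester group. The ester group therefore stands one carbon away from the reacting atom. C4 is triply bonded to N3, which bears a formal positive charge, and N3 is singly bonded to S5, which bears a formal negative charge. Neither N3 nor S5 carries any further substituent.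

The second molecule, `[CH:9]#[C:6]c1ccco1`, has its triple bond between C6 and C9. C6 is the inner end of the alkyne: it carries a furan ring, attached through the ring carbon next to the ring oxygen. C9 is the outer end and carries one hydrogen. The two ends of the alkyne differ, and the drawn product tells which end meets which: C4 pairs with C6, and S5 pairs with C9.

Two bonds form in this step. The new bond C4-C6 joins the nitrile sulfide's carbon to the inner alkyne carbon, and the new bond S5-C9 joins its sulfur to the outer alkyne carbon. C4-N3 and C6-C9, both triple as drawn, become ring bonds.

The product holds a new five-membered ring of three carbons, one nitrogen and one sulfur. In it C4 bears the methylene and ester chain, C6 bears the furan ring, and C9 keeps its hydrogen.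

The geometries come from B3LYP-D3(BJ)/def2-SVP; the barriers, electronic energies in the gas phase, count from the separated molecules. This step's barrier reads 2.1 kcal/mol at B3LYP-D3(BJ)/def2-SVP and 5.8 kcal/mol at B3LYP-D3(BJ)/def2-TZVP, a move by +3.7 kcal/mol. The 298 steps of its class computed alike show +2.4 kcal/mol in the median for that change, eight of ten between +1.8 kcal/mol and +3.4 kcal/mol: this step lies over the upper end of that span. The barrier at B3LYP-D3(BJ)/def2-SVP with the class's median added came within 1.0 kcal/mol of the barrier at B3LYP-D3(BJ)/def2-TZVP in eight of ten or more of these steps: allow for as much on a next step of the class. For this step the sum is 4.5 kcal/mol and the barrier at B3LYP-D3(BJ)/def2-TZVP 5.8 kcal/mol: 1.3 kcal/mol apart, outside the allowance.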